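`O=[c:6]1[o:7][c:8](-c2cccc(-c3ccccc3)c2)[n:5][s:2]1`

Notes for later, starting at the ring carbons. C8 carries an aryl group: a phenyl ring with a second phenyl ring meta to the point of attachment. C6 carries an exocyclic carbonyl oxygen. The step as drawn: `O=[c:6]1[o:7][c:8](-c2cccc(-c3ccccc3)c2)[n:5][s:2]1>>O=[C:6]=[O:7].c1ccc(-c2cccc([C:8]#[N+:5][S-:2])c2)cc1`. As drawn, from left to right, this step is a loss of carbon dioxide from a 1,3,4-oxathiazol-2-one to a nitrile sulfide. The left side is one molecule, `O=[c:6]1[o:7][c:8](-c2cccc(-c3ccccc3)c2)[n:5][s:2]1`, a five-membered heterocycle with sulfur, nitrogen, oxygen and two carbons in the ring and the aryl group attached to it. The right side is two molecules: carbon dioxide, `O=[C:6]=[O:7]`, with no ring and no aryl group, and the nitrile sulfide, `[S-:2][N+:5]#[C:8]c1cccc(-c2ccccc2)c1`, an open carbon-nitrogen-sulfur chain attached to the aryl group. Two ring bonds are gone on the product side: C8-O7 breaks and S2-C6 breaks. Those two cuts split the ring into two fragments, with C6, O7 and the carbonyl oxygen in one and C8, N5 and S2 in the other. Nothing new is joined on the product side: no pair of atoms is bonded there that was apart in the reactant. C6-O7, drawn single in the ring, rises to a double bond. C8-N5, drawn double in the ring, is drawn triple in the nitrile sulfide. The reactant is drawn with no formal charges; on the product side, N5 carries a formal positive charge and S2 a formal negative charge.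

Throughout this class one molecule becomes two; the two reaction energies told here are taken between the separate, relaxed molecules of the two sides, as the product side's energy less the reactant side's; the geometries, the harmonic frequencies and the energies all come from one level, B3LYP-D3(BJ)/def2-SVP in the gas phase; free energies are for ideal gases at 298.15 K, each species at 1 atm. This step's reaction energy is 14.7 kcal/mol in electronic energy and 0.6 kcal/mol in free energy: a correction of -14.1 kcal/mol. -12.7 kcal/mol is the entropy term by itself: splitting one molecule into two trades vibration for translation and rotation; zero-point energy and thermal enthalpy make up the other -1.4 kcal/mol of the correction. Class aside, over 8,144 computed steps in which one molecule becomes two, none larger than 24 non-hydrogen atoms, the median of the corrections is -15.1 kcal/mol and four in five fall between -17.1 kcal/mol and -13.3 kcal/mol; without a class to go by, the estimate is the electronic reaction energy less 15.1 kcal/mol, give or take 2.0 kcal/mol. That margin comes from the steps counted, most of which lose a small molecule, and does not hold for every class: many steps that split a molecule take off about 18 kcal/mol. Within the class, over 261 counted steps, the correction has its median at -14.0 kcal/mol; -14.4 kcal/mol to -13.8 kcal/mol holds four of five; this step's own correction lies inside that range. Knowing the class sharpens the estimate: take 14.0 kcal/mol off the electronic reaction energy of a further step to reach the one in free energy, margin 0.4 kcal/mol (how far that range reaches from its median); neither margin says how accurate a reaction energy is at this level: each measures the spread of the correction. On this step, by the count of molecules alone, 14.7 kcal/mol less 15.1 kcal/mol gives -0.4 kcal/mol, 1.0 kcal/mol from the computed 0.6 kcal/mol: inside the count's margin of 2.0 kcal/mol. The class's rule, worked likewise: 14.7 kcal/mol less 14.0 kcal/mol gives 0.7 kcal/mol, 0.1 kcal/mol from the computed 0.6 kcal/mol, inside the class's margin of 0.4 kcal/mol; of the two the class's rule lands nearer.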